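`C[Si](C)(C)C[C:2]1=[CH:10][C@:9]2(C)[N:8]=[N:3][C@H:6]1[N:1]=[N:11]2>>C[Si](C)(C)C[c:2]1[cH:6][n:3][n:8][c:9](C)[cH:10]1.[N:1]#[N:11]`

`CC(C)(C)[C:2]1=[CH:10][C@:9]2(C)[N:8]=[N:3][C@H:6]1[N:1]=[N:11]2>>CC(C)(C)[c:2]1[cH:6][n:3][n:8][c:9](C)[cH:10]1.[N:1]#[N:11]`

Taken from left to right as drawn, the one reaction is a retro-Diels-Alder loss of dinitrogen from the bicyclic adduct of an azine and an alkyne and so is the other.

Both the (trimethylsilyl)methyl member and the tert-butyl member start from one bicyclic molecule. Its bridgeheads are C6, which carries a hydrogen, and C9, which carries a methyl group. Three two-atom bridges join them, each with a double bond: N1 and N11, N3 and N8, C2 and C10. On the right-hand side of each reaction stand two molecules: dinitrogen and a six-membered aromatic ring with two adjacent nitrogen atoms. The dinitrogen holds N1 and N11, and the ring holds C2, C6, N3, N8, C9 and C10. The bonds C9-N11 and N1-C6 break. N1-N11, double on the left-hand side, is a triple bond on the right-hand side. C9-N8, C9-C10, C6-N3 and C6-C2, all single on the left-hand side, gain double-bond character in the ring. The one change from member to member is the group on C2: the (trimethylsilyl)methyl member has it joined through a methylene carbon, with silicon one atom on, and the tert-butyl member through a quaternary carbon. It stands on C2 on both sides. C2 is next to C6, an end of the broken N1-C6, and C10 stands between C2 and C9.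

The four reaction energies are computed at B3LYP-D3(BJ)/def2-SVP for the gas phase; which member has the lower, that is the more negative, reaction energy is said only for differences above 1.0 kcal/mol; the structures of reactants and products were optimised once, at B3LYP-D3(BJ)/def2-SVP, and their harmonic frequencies come from that level too; a reaction energy is, for both members, the difference between the separate, relaxed molecules of the two sides, left-hand side subtracted from right-hand side; in the free energies the temperature is 298.15 K and each molecule is an ideal gas at 1 atm; two product molecules have more free motion than the one reactant had, and only the free energy counts that gain of entropy.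

In electronic energy the reaction energy of the (trimethylsilyl)methyl member is -58.9 kcal/mol and that of the tert-butyl member -57.7 kcal/mol; the (trimethylsilyl)methyl member's reaction energy is the lower of the two, by 1.2 kcal/mol.

Taken in free energy, the reaction energy is -73.3 kcal/mol in the (trimethylsilyl)methyl member's case and -71.3 kcal/mol in the tert-butyl member's; the difference comes to 2.0 kcal/mol, and the lower value belongs to the (trimethylsilyl)methyl member.

On paper, the tert-butyl member's reaction forwards and the (trimethylsilyl)methyl member's backwards add up to an exchange, whose energy is the tert-butyl member's reaction energy less the (trimethylsilyl)methyl member's.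

Between electronic energy and free energy the shifts in reaction energy are -14.4 kcal/mol for the (trimethylsilyl)methyl member, -13.6 kcal/mol for the tert-butyl member; the difference was +1.2 kcal/mol and becomes +2.0 kcal/mol: a change of 0.8 kcal/mol.

From 35 reactions of this class 48 pairs were formed and counted: a reaction energy shifts by 13.4 kcal/mol in the median, a difference by 0.2 kcal/mol (sizes only); eight in ten differences change by 0.7 kcal/mol at most; ranking is possible in electronic energy for 26 pairs: in free energy the ranking comes out the same in 26, opposite in none, too close to call in none; this pair is part of that count.

Looking ahead to the next pair of this class, the difference in free energy can be put equal to the one in electronic energy, a rule that is off by 0.7 kcal/mol or less eight times out of ten; of the 26 ranked pairs the ranking survives in 26; one reaction energy alone shifts by 13.4 kcal/mol in the median, at least double the 0.2 kcal/mol of a difference; the 0.7 kcal/mol reflects how the differences scatter, not how accurate the harmonic treatment is.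

Carried over unchanged, this pair's difference would be off by 0.8 kcal/mol, outside the 0.7 kcal/mol allowed; the ranking is the same both times: the (trimethylsilyl)methyl member lies lower in electronic energy and in free energy.

How often such an estimate holds was counted on some computed cases of the class; for further cases it may hold less often.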